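`COC(=O)[C:3]1=[C:4](c2ccoc2)[N:10](C)[C:9](=[O:6])[C:8]1=[O:7]>>COC(=O)[C:3](/[C:4](c1ccoc1)=[N:10]/C)=[C:8]=[O:7].[C-:9]#[O+:6]`

`COC(=O)[C:3]1=[C:4](C(F)(F)F)[N:10](C)[C:9](=[O:6])[C:8]1=O>>COC(=O)[C:3](/[C:4](C(F)(F)F)=[N:10]/C)=[C:8]=O.[C-:9]#[O+:6]`

One class holds both reactions shown: taken from left to right as drawn, either one is a loss of carbon monoxide from a pyrrole-2,3-dione to an imidoylketene.

The single change between the two structures is the group on C4: a 3-furyl group in the 3-furyl member, a trifluoromethyl group in the trifluoromethyl member. The left-hand side of each reaction holds one molecule, built on a five-membered ring of C3, C4, N10, C9 and C8. N10 carries a methyl group, C3 a methyl ester, and C8 and C9 each carry a carbonyl oxygen, with O6 on C9. The right-hand side holds two molecules: the open-chain imidoylketene and carbon monoxide, which consists of C9 and O6. Two bonds are gone in both members, N10-C9 and C9-C8, and with them the ring. C9 is now bonded to O6 alone, and C9-O6 is drawn as a triple bond. N10-C4 rises to a double bond, which makes C4 an imine carbon. C3-C4 drops to a single bond. C8-C3 rises to a double bond, which completes the ketene unit at C8. The changed group is bonded to C4 on both sides of each reaction, so it sits directly on an atom whose bonds change. C4 belongs to neither broken bond; it stands next to N10, one end of N10-C9.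

A reaction energy is, for both members, the difference between the separate, relaxed molecules of the two sides, left-hand side subtracted from right-hand side; the level B3LYP-D3(BJ)/def2-SVP and electronic energy are common to the four reaction energies; the same structures, those optimised in the gas phase, are used in both media; a difference of 1.0 kcal/mol or less is too close to call; above that, the lower reaction energy is the more negative or less positive one.

The reaction energies in the gas phase are 42.8 kcal/mol (the 3-furyl member) and 35.2 kcal/mol (the trifluoromethyl member); the trifluoromethyl member's reaction energy is the lower of the two, by 7.6 kcal/mol.

In a conductor-like polarizable continuum model of acetonitrile the 3-furyl member shows a reaction energy of 47.0 kcal/mol, the trifluoromethyl member one of 38.9 kcal/mol: a difference of 8.1 kcal/mol, and the trifluoromethyl member lies lower.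

On paper, the trifluoromethyl member's reaction forwards and the 3-furyl member's backwards add up to an exchange, whose energy is the trifluoromethyl member's reaction energy less the 3-furyl member's.

The shifts from the gas phase to the conductor-like model of acetonitrile are +4.2 kcal/mol (the 3-furyl member) and +3.7 kcal/mol (the trifluoromethyl member); the difference reads -7.6 kcal/mol in the gas phase and -8.1 kcal/mol in the conductor-like model of acetonitrile and so changes by 0.5 kcal/mol.

From 139 reactions of this class 202 pairs were formed and counted: signs aside, the median is 4.5 kcal/mol for a reaction energy's shift and 0.7 kcal/mol for a difference's change, and 1.6 kcal/mol bounds the change in eight pairs out of ten; 150 pairs can be ranked in the gas phase, and in the conductor-like model of acetonitrile the ranking is unchanged in 135, reversed in none and lost, as too close, in 15; this pair was itself counted.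

For a pair of the class that was not counted, estimate the difference in the conductor-like model of acetonitrile by the one in the gas phase; eight times out of ten the two lie within 1.6 kcal/mol; the lower member stays the lower in 135 of 150 pairs that can be ranked; one reaction energy alone shifts by 4.5 kcal/mol in the median, at least double the 0.7 kcal/mol of a difference; what is measured is the change of medium, not the error of the continuum model.

Carried over unchanged, this pair's difference would be off by 0.5 kcal/mol, within the 1.6 kcal/mol allowed; the trifluoromethyl member stays the lower member, in the gas phase and in the conductor-like model of acetonitrile.

How often such an estimate holds was counted on some computed cases of the class; for further cases it may hold less often.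

The gas-phase reaction energies are better taken from ωB97M-V/def2-TZVP, which on the same geometries gives +30.9 kcal/mol for the 3-furyl member and +24.4 kcal/mol for the trifluoromethyl member.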